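`CC(C)(C)[C-:3]([CH:1]=[CH2:6])[N+:2](C)=[CH2:7]>>CC(C)(C)[C:3]1=[CH:1][CH2:6][CH2:7][N:2]1C`

`C[Si](C)(C)[C-:3]([CH:1]=[CH2:6])[N+:2](C)=[CH2:7]>>C[Si](C)(C)[C:3]1=[CH:1][CH2:6][CH2:7][N:2]1C`

The pair shown is made of two reactions of a single class: from left to right as drawn, a 1,5-electrocyclisation of a C-vinyl azomethine ylide each time.

The two reactions differ in a single group on C3: a tert-butyl group in the tert-butyl member and a trimethylsilyl group in the trimethylsilyl member, attached through its central carbon in the one case and through silicon in the other. On the left-hand side of each reaction stands an open-chain molecule with two formal charges, a negative one on C3 and a positive one on the neighbouring N2. C3 also carries a vinyl unit made up of C1 and the terminal methylene carbon C6, and N2 carries the methylene carbon C7 through a double bond. On the right-hand side stands an uncharged five-membered ring containing one nitrogen. Its atoms run N2, C3, C1, C6, C7. The bond that the right-hand side has and the left-hand side lacks is C7-C6, which joins the two methylene ends. In the drawing, C3-C1 rises to a double bond, C1-C6 drops to a single bond, and N2-C7 drops to a single bond; no connection between two atoms is gone. On both sides the changed group stands directly on C3, an atom whose bond to C1 changes. C3 lies one atom removed from each end of C7-C6.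

A difference of 1.0 kcal/mol or less is too close to call; above that, the lower reaction energy is the more negative or less positive one; the four numbers rest on the structures optimised in the gas phase; both reaction energies are defined alike: the difference between the reactant and the product, each at its lowest located minimum, with the left-hand side subtracted; the reaction energies compared are electronic ones, from the single level B3LYP-D3(BJ)/def2-SVP.

Taken in the gas phase, the reaction energy is -46.7 kcal/mol in the tert-butyl member's case and -41.0 kcal/mol in the trimethylsilyl member's; the difference comes to 5.7 kcal/mol, and the lower value belongs to the tert-butyl member.

The tert-butyl member has a reaction energy of -46.0 kcal/mol in a conductor-like polarizable continuum model of acetonitrile, the trimethylsilyl member one of -38.6 kcal/mol: a difference of 7.4 kcal/mol, and the tert-butyl member lies lower.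

Run the trimethylsilyl member's reaction forwards and the tert-butyl member's backwards, on paper: the energy of that exchange is the trimethylsilyl member's reaction energy less the tert-butyl member's.

On going from the gas phase to the conductor-like model of acetonitrile the reaction energy of the tert-butyl member shifts by +0.7 kcal/mol, the one of the trimethylsilyl member by +2.4 kcal/mol; the difference between the two changes by 1.7 kcal/mol, from +5.7 kcal/mol to +7.4 kcal/mol.

For this class the count runs over 122 pairs, which draw on 78 reactions: a pair's difference changes by a median of 0.7 kcal/mol, against 1.8 kcal/mol for a reaction energy alone, both as sizes; in eight pairs out of ten the change is 1.5 kcal/mol or less; a lower member is named in the gas phase in 107 pairs; in the conductor-like model of acetonitrile that member stays lower in 93, gives way in 1, and the call is too close in 13; this pair is part of that count.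

Looking ahead to the next pair of this class, the difference in the conductor-like model of acetonitrile can be put equal to the one in the gas phase, a rule that is off by 1.5 kcal/mol or less eight times out of ten; in 93 of the 107 ranked pairs the lower member stays the same; one reaction energy alone shifts by 1.8 kcal/mol in the median, at least double the 0.7 kcal/mol of a difference; the counts compare one setting with the other and give no verdict on the continuum model.

This pair: a change of 1.7 kcal/mol in the difference, outside the 1.5 kcal/mol that covers eight pairs in ten; the tert-butyl member stays the lower member, in the gas phase and in the conductor-like model of acetonitrile.

How often such an estimate holds was counted on some computed cases of the class; for further cases it may hold less often.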